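`[C@H:6]([C:4](=[O:2])[NH:1][c:5]1c(c2c(CCCC2)s1)C(=O)N)([O:3]c1ccc(Cl)cc1)C`

Rings first. There is a benzene ring with chlorine para to an ether oxygen, and a thiophene fused along its back edge to a saturated carbocycle; an amide chain joins these ring systems. The thiophene also carries a primary amide on the carbon beside C5. Here is the whole molecule: `[C@H:6]([C:4](=[O:2])[NH:1][c:5]1c(c2c(CCCC2)s1)C(=O)N)([O:3]c1ccc(Cl)cc1)C`

C4 is the carbonyl carbon, with O2 double-bonded to it and C6 and N1 as its other neighbours. A neural network potential named OrbMol v2 provided both energies and geometries. N1 holds H1 and C5, and C5 belongs to the thiophene. C6 carries a methyl group, a hydrogen and O3, and O3 leads out to the chlorobenzene ring. The motion is a rotation about the carbon-nitrogen bond of an N-aryl amide. The axis is C4-N1, with the thiophene end on the nitrogen and the aryloxy end on the carbonyl carbon.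

What the drawing leaves open: Which group sits beside O2 at each stage? Does the thiophene stay put or ride along? How far does the axis stretch on the way up, and does N1 stay flat or pucker? Does the carbonyl bond respond? What happens to the contact between H1 and O3? And what does all this cost?

Start with the torsions. In the first minimum C5 stands on the side of O2, and in the second minimum H1 does. In the first minimum the dihedral angle O2-C4-N1-C5 is about -5°, at the saddle point -76°, in the second minimum about 170°. The torsion angle O2-C4-N1-H1 reads 58° at the saddle point, against about 180° in the first minimum and about 15° in the second minimum. At the saddle point C5 and H1 straddle the carbonyl plane and lean toward O2. The group joined through N1-C5 turns as well.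

Next, the bonds and the nitrogen. C4-N1 stands at 1.43 Å in the transition state, against 1.36 Å in the first minimum and 1.37 Å in the second minimum. The angle sum at N1 goes from 360° in the first minimum to about 345° at the saddle and to 356° in the second minimum. C4-O2 moves from 1.22 Å in the first minimum to 1.20 Å in the transition state and to 1.21 Å in the second minimum, and C4-C6 is 1.53 Å at all three points.

Then the contact I flagged. H1···O3 stands at 3.8 Å at the saddle, against 2.3 Å in the first minimum and 3.9 Å in the second minimum.

A note on where these geometries come from. OrbMol v2 was fitted to ωB97M-V in def2-TZVPD. On to the energies.

Barriers start from the starting minimum, as gas-phase electronic energy. Getting over the top takes a 21.4 kcal/mol barrier. The path started from one initial conformer. Counted from the start, the final form is 11.9 kcal/mol higher. The second minimum sits behind a barrier of 9.5 kcal/mol for the way back. Just one of the two ways over the top was followed.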